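`C/[N:3]=[C:8](\c1ccc(C2CC2)cc1)[N:1]=[N+:5]=[N-:4]`

Let's start at the board with what the drawing tells us. C8 is the hub: it carries N3 through a double bond, N1 through a single bond, and a benzene ring whose far position bears a cyclopropyl group. N3 carries a methyl group. N1 is the near end of the azide chain, N5 is its middle atom with a formal plus charge, and N4 is its end atom with a formal minus charge. Here is the whole step as drawn: `C/[N:3]=[C:8](\c1ccc(C2CC2)cc1)[N:1]=[N+:5]=[N-:4]>>C[n:3]1[c:8](-c2ccc(C3CC3)cc2)[n:1][n:5][n:4]1`

As drawn, from left to right, this step is an azide-tetrazole ring closure.

One bond forms, N3-N4, joining the methyl-bearing nitrogen to the end of the chain. The product is a five-membered ring of four nitrogens and one carbon, with the aryl group on the carbon and the methyl group on a ring nitrogen. The saddle point and the minima on both sides are optimised at B3LYP-D3(BJ)/def2-SVP in the gas phase, and every other level here is a single point on those geometries. What does each of the other levels do to the barrier? How high is the barrier at each of them? And what reaction energy does each one give?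

Unless something else is named, an energy here is an electronic energy at B3LYP-D3(BJ)/def2-SVP in the gas phase, and a barrier is counted from the reactant at its lowest located minimum. We go down the board one functional after another, and within a functional one basis set after another. We begin with the level that keeps the functional of the geometry and changes its basis set. Set against B3LYP-D3(BJ)/def2-SVP, B3LYP-D3(BJ)/def2-TZVP//B3LYP-D3(BJ)/def2-SVP moves the barrier, counted from the reactant at its lowest located minimum, by 0.7 kcal/mol, which counts as about the same, both in electronic energy in the gas phase. Now we turn to a second functional, in two basis sets. Set against B3LYP-D3(BJ)/def2-SVP, M06-2X/6-311+G(d,p)//B3LYP-D3(BJ)/def2-SVP raises the barrier, counted from the reactant at its lowest located minimum, by 2.6 kcal/mol, both in electronic energy in the gas phase. The other basis set comes next on the board. Set against B3LYP-D3(BJ)/def2-SVP, M06-2X/def2-TZVP//B3LYP-D3(BJ)/def2-SVP raises the barrier, counted from the reactant at its lowest located minimum, by 3.7 kcal/mol, both in electronic energy in the gas phase. Two levels remain, and we take the one with the same basis set as the line above. Set against B3LYP-D3(BJ)/def2-SVP, ωB97M-V/def2-TZVP//B3LYP-D3(BJ)/def2-SVP moves the barrier, counted from the reactant at its lowest located minimum, by 0.8 kcal/mol, which counts as about the same, both in electronic energy in the gas phase. The last line of this column is the final level. Set against B3LYP-D3(BJ)/def2-SVP, ωB97X-D/6-311+G(d,p)//B3LYP-D3(BJ)/def2-SVP raises the barrier, counted from the reactant at its lowest located minimum, by 1.2 kcal/mol, both in electronic energy in the gas phase.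

That column is complete, and beside it we now write the barriers themselves, in the same order, with the geometry's own level at the head: on the geometries optimised at B3LYP-D3(BJ)/def2-SVP, the saddle point's and those of the minima on both sides, the barrier in electronic energy above the reactant at its lowest located minimum in the gas phase comes to 12.9 kcal/mol at B3LYP-D3(BJ)/def2-SVP, 13.6 kcal/mol at B3LYP-D3(BJ)/def2-TZVP, 15.5 kcal/mol at M06-2X/6-311+G(d,p), 16.6 kcal/mol at M06-2X/def2-TZVP, 13.7 kcal/mol at ωB97M-V/def2-TZVP and 14.1 kcal/mol at ωB97X-D/6-311+G(d,p).

Now the two ends of the step, the open chain on the left and the ring on the right. What reaction energy stands against each level? At the head of this new column we write a reaction energy in electronic energy between the separate, relaxed molecules of the two sides at B3LYP-D3(BJ)/def2-SVP in the gas phase that comes to -18.3 kcal/mol, and under it comes a reaction energy in electronic energy between the separate, relaxed molecules of the two sides at B3LYP-D3(BJ)/def2-TZVP//B3LYP-D3(BJ)/def2-SVP in the gas phase that comes to -16.8 kcal/mol. The second functional's two lines carry a reaction energy in electronic energy between the separate, relaxed molecules of the two sides at M06-2X/6-311+G(d,p)//B3LYP-D3(BJ)/def2-SVP in the gas phase that comes to -21.9 kcal/mol and a reaction energy in electronic energy between the separate, relaxed molecules of the two sides at M06-2X/def2-TZVP//B3LYP-D3(BJ)/def2-SVP in the gas phase that comes to -20.9 kcal/mol. The column closes with a reaction energy in electronic energy between the separate, relaxed molecules of the two sides at ωB97M-V/def2-TZVP//B3LYP-D3(BJ)/def2-SVP in the gas phase that comes to -23.6 kcal/mol and a reaction energy in electronic energy between the separate, relaxed molecules of the two sides at ωB97X-D/6-311+G(d,p)//B3LYP-D3(BJ)/def2-SVP in the gas phase that comes to -22.9 kcal/mol.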